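In `[BH3-:8][NH3+:5].c1coc([N:1]=[CH2:6])c1>>[BH2:8][NH2:5].c1coc([NH:1][CH3:6])c1`, the imine nitrogen N1 carries a furan ring, joined through the ring carbon next to the ring oxygen, and the imine carbon C6 is a methylene end. The step drawn here, read from left to right, is a transfer of two hydrogens from an amine borane to an imine. The amine borane `[BH3-:8][NH3+:5]` is drawn with a formal negative charge on B8, which bears three hydrogens, H8 among them, and a formal positive charge on N5, which also bears three, H5 among them. The imine is `[CH2:6]=[N:1]c1ccco1`. On the product side stand `[BH2:8][NH2:5]`, with two hydrogens on each of B8 and N5 and neither atom charged as drawn, and the amine `[CH3:6][NH:1]c1ccco1`. H5 passes from N5 to N1: H5-N5 breaks and H5-N1 forms. H8 passes from B8 to C6: B8-H8 breaks and H8-C6 forms. C6-N1 drops to a single bond. In the amine, N1 bears the former H5 and C6, which is now a methyl group. All energies are electronic energies in the gas phase; one set of geometries, optimised at B3LYP-D3(BJ)/def2-SVP, serves both levels; each reaction energy is taken between the separate, relaxed molecules of the two sides. The reaction energy of this step is -30.9 kcal/mol at B3LYP-D3(BJ)/def2-SVP, -30.4 kcal/mol at B3LYP-D3(BJ)/def2-TZVP; the shift is +0.5 kcal/mol. For this class (127 counted steps), the shift has its median at +1.1 kcal/mol; +0.5 kcal/mol to +1.8 kcal/mol holds eight of ten; this step is among those counted and lies at the lower end of that span. Given a further step of the class, the class's rule gives its reaction energy at B3LYP-D3(BJ)/def2-TZVP as the one at B3LYP-D3(BJ)/def2-SVP plus 1.1 kcal/mol, with a margin of 0.7 kcal/mol (how far the span above reaches from its median); the margin tells how well the one level can stand in for the other in this class, not how accurate either is. For this step the rule yields -30.9 kcal/mol plus 1.1 kcal/mol, that is -29.8 kcal/mol; the calculation at B3LYP-D3(BJ)/def2-TZVP has -30.4 kcal/mol; 0.6 kcal/mol apart, inside the margin.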